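I start with the groups next to the metal, in this step: `[Pd:6]<-1([Br:4])(<-[CH2:1]=[CH2:2]1)([c:5]1cccc(c1Cl)/C=C1\CCC/C(C1=O)=C\c1ccccc1)<-[C:3]1N(C(=C(C)N1C)C)C>>[Pd:6]1<-2(<-[cH]3[c:5]2([CH2:1][CH2:2]1)c(Cl)c(/C=C1\CCC/C(C1=O)=C\c1ccccc1)cc3)([Br:4])<-[C:3]1N(C)C(=C(N1C)C)C`. The ligands of Pd6 at the start include a tetramethyl imidazolylidene carbene and bromide. I also find an aryl ring on Pd6 through C5, and an ethene unit, C1 and C2, held side-on. A chlorine sits on the ring carbon beside C5, and the next ring carbon carries a side chain leading to a cyclic ketone with a phenyl group further out. An arrow marks a ligand atom that lends electrons to the metal, and arrows from neighbouring carbons stand together for one side-on hold. The step is the shift of an aryl carbon from palladium to a bound alkene. In the drawing C5-C1 forms while Pd6-C1 breaks and Pd6-C5 loosens. OrbMol v2 (a neural network potential) gave geometries and energies. Here is the forecast.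

The forecaster saw the structures, the type of step, the method and a remark on the start, but no number. The forecaster first placed C5 opposite the weak bromide and the alkene opposite the strongly donating carbene, which left the alkene loosely held and already beside C5, with little reorganisation needed. It weighed the neutral complex, whose alkene was less electrophilic than in a cationic relative, and the bromide donation, which pushed the barrier up. Against these it set the weak hold on the alkene, which cost little stabilisation to give up, and the partial relief of a crowded start, and it settled on a moderate barrier. It took the ortho chlorine to turn the aryl ring across the coordination plane, which suited migration, with the pi system of the ring helping to carry C5 toward C1, and it left the remote dienone as a spectator. For the finish it saw C2 opposite the carbene, an unfavourable pairing of strong donors, and a vacated site filled only weakly, yet turning a pi bond into a carbon-carbon sigma bond still paid well, so it called the step clearly downhill. It pictured a fairly central saddle, with Pd6-C5 stretched only a little, as the aryl carbon bridged both partners.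

Now the calculation. OrbMol v2 approximates ωB97M-V/def2-TZVPD, and a small network trained at this level on similar steps corrected its electronic energies. I take the energies first. Gas-phase electronic energy is meant, measured from the starting form. I read an activation barrier of 18.7 kcal/mol. One initial conformer stands behind the barrier. For the barrier the guess was 17.0 kcal/mol, 1.7 kcal/mol too low. Next comes the end of the step. The step ends 2.1 kcal/mol below its start. I also get 20.8 kcal/mol for the reverse step. The guess for the end minus the start, -11.0 kcal/mol, lay 8.9 kcal/mol too low.

Then I follow the bonds, starting with the new one. C5-C1 goes from 2.74 Å through 1.92 Å at the top to 1.52 Å. On C5-C1 at the saddle point the forecaster gave 2.02 Å, which is 0.10 Å too long. Now the bond the aryl carbon leaves behind. Pd6-C5 is 2.03 Å at the outset and 2.13 Å at the top. On Pd6-C5 at the saddle point the forecaster named 2.11 Å, which is 0.02 Å too short. I turn to the ethene unit. At the outset Pd6-C1 is 2.31 Å, at the top 2.36 Å, at the finish 2.68 Å. C2-C1 moves from 1.35 Å through 1.43 Å at the top to 1.53 Å. Pd6-C2 moves from 2.07 Å at the top to 2.04 Å at the finish. The two other ligands come last. Pd6-C3 goes from 2.00 Å at the outset to 2.07 Å at the top and to 2.12 Å at the finish. Pd6-Br4 is 2.52 Å at the outset, 2.46 Å at the top and 2.44 Å at the finish.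

At the finish C1 sits on C5, and C2 sits on Pd6. The ring that moved stays on Pd6 at the end, side-on through C5 and its neighbour. At the start C5 stands across Pd6 from Br4, at the end C2 from C3, and no rearranged form was calculated. At the start the alkene already lies near the plane of the other ligands, and the cost of turning it from an upright form is not counted. Just this one step of the cycle was computed.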